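We begin at the reactant end of the path, with the two molecules side by side on the board and every bond as drawn on the left: `Br[C:7]#[N+:6][O-:2].CC/[CH:8]=[CH:4]/C>>CC[C@H:8]1[O:2][N:6]=[C:7](Br)[C@@H:4]1C`. Take the bromine-bearing molecule, `Br[C:7]#[N+:6][O-:2]`. Its chain runs from the bromine to C7, from C7 by a triple bond to N6, and from N6 by a single bond to O2. N6 carries a formal positive charge and O2 a formal negative charge. The other molecule, `CC/[CH:8]=[CH:4]/C`, has a double bond between C8 and C4, with an ethyl group on C8 and a methyl group on C4.

Now we read across the arrow. The product holds a five-membered ring and no formal charges. Walking round that ring, we meet O2, N6, C7, C4 and C8, and then O2 again. The bromine stays on C7. Two bonds form, C7-C4 and O2-C8. C4-C8 drops to a single bond. C7-N6 is drawn triple on the left and double on the right.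

As drawn, from left to right, this step is a 1,3-dipolar cycloaddition of a nitrile oxide to an alkene.

We fix what our numbers mean. The setting, unless another is named: electronic energy, B3LYP-D3(BJ)/def2-SVP, the gas phase, with a barrier measured from the complex of the two partners. Bond orders are Wiberg bond orders in the IAO basis.

With that on the board, we put our finger on the two pairs of atoms at the new bonds, C7 with C4 and O2 with C8. How far apart do they stand at the start of the stretch, and how high is the energy there? The point at 1% of the stretch of the path in which the bonds change has an electronic energy at B3LYP-D3(BJ)/def2-SVP in the gas phase of 7.2 kcal/mol above the complex of the two partners, with 2.60 Å for C7-C4 (bond order 0.06), 2.66 Å for O2-C8 (0.05).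

Our eyes stay on C7, C4, O2 and C8. Where does the transition state lie? The transition state comes at 26% of the stretch of the path in which the bonds change. How far have the two forming bonds come there? The two forming bonds have made 22% of their change in bond order at the transition state, on average: by that measure (under 40% early, over 60% late) it is early; where it lies on the way, in per cent of the stretch, is another measure. And how high does the path stand at that point? The calculation gives a barrier that comes to 10.9 kcal/mol above the complex of the two partners, in electronic energy at B3LYP-D3(BJ)/def2-SVP in the gas phase. Beside it stands a barrier that comes to 14.3 kcal/mol above the complex of the two partners, in electronic energy at ωB97M-V/def2-TZVP//B3LYP-D3(BJ)/def2-SVP in the gas phase. The path runs in one stage.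

We go on along the path and look again at C7-C4 and O2-C8. What do these two bonds look like beyond the transition state? The point at 48% of the stretch of the path in which the bonds change has an electronic energy at B3LYP-D3(BJ)/def2-SVP in the gas phase of 4.9 kcal/mol above the complex of the two partners, with 1.99 Å for C7-C4 (bond order 0.57), 2.24 Å for O2-C8 (0.40).

The path goes on beyond the point at 48% of that stretch: the energy there is still 52.3 kcal/mol above the minimum at the product end of the path. For the whole step we write down a reaction energy that comes to -47.4 kcal/mol between the minima at the two ends of the path, in electronic energy at B3LYP-D3(BJ)/def2-SVP in the gas phase. This step's reaction energy is better taken from ωB97M-V/def2-TZVP, which on the same geometries gives -56.2 kcal/mol.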